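We begin with the drawn structure: `C[N:4](C)[CH2:7][C:8]([NH:1][c:5]1c(C(=O)Nc2nccs2)ncc[cH:6]1)=[O:3]`. At one end sits a dimethylamino group, whose nitrogen N4 carries two methyl groups and the methylene carbon C7. C7 is bonded to the carbonyl carbon C8, which holds O3 and reaches N1. N1 carries H1 and the ring carbon C5. That ring is a pyridine. C5 has C6, a ring carbon with its own hydrogen, on one flank, and on the other a ring carbon bearing a second amide, whose nitrogen leads out to a thiazole ring through the carbon between that ring's nitrogen and sulfur. With the far end in view, we walk back to N1. Energies and coordinates stem from OrbMol v2 (a neural network potential). Our moving part is C8-N1, with O3 and C7 on its carbon end, H1 and C5 on its nitrogen end. What happens here is a rotation around the bond from carbon to nitrogen in an N-aryl amide.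

The drawing leaves several things open, and we write them on the board. Which group on N1 faces O3 when we begin, and which when we stop? Where do H1 and C5 go at the top? Does C8-N1 stretch on the way up, and does N1 stay flat? Do the neighbouring bonds C7-C8 and N1-C5 stay put? What does the climb cost, and where does the step end in energy?

We take the ends of the motion first. At the outset C5 stands on the side of O3, and at the finish H1 does. Now we stand at the top and look along C8-N1. At the top both groups on N1 lean toward O3, one on each face of the carbonyl plane. We put numbers on that picture. At the top the torsion O3-C8-N1-H1 comes to 71°; it is about 180° at the outset and about 20° at the finish. The dihedral angle O3-C8-N1-C5 reads -75° at the top, against about 0° at the outset and about -170° at the finish. Next we turn to the axis itself. C8-N1 is 1.44 Å at the top, against 1.38 Å at the outset and 1.39 Å at the finish. We move our chalk one atom along. At the top the total of the bond angles around N1 comes to about 350°; it is 360° at the outset and 359° at the finish. Now we step back along the chain toward the dimethylamino end. A turn about C7-C8 comes with the motion. The dihedral angle N4-C7-C8-O3 runs from about -10° through 5° at the top to about 45°. On the other side of N1 we follow the pyridine ring and its amide. The group joined through N1-C5 turns as well. At the outset the departure from flat about N1-C5 is about 0°, at the top about 20°, at the finish about 40°.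

We finish the board with the energies. Gas-phase electronic energy is meant, measured from the starting minimum, where nothing else is named. The path climbs to a saddle point 15.1 kcal/mol above the start in electronic energy, and the same top carries a barrier of 14.7 kcal/mol in free energy at 298 K, Grimme's treatment of low modes. The path began from a single initial conformer. The end lies 9.2 kcal/mol above the start in electronic energy. The free energy of the step at 298 K comes to 9.3 kcal/mol. We add a line on where these values come from. The potential imitates ωB97M-V/def2-TZVPD. One last line goes on the board, with N1 as its centre. Only one of the two paths over the top was computed.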